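Look at `C[N:8]=[C:1]=Nc1cc(F)cc(F)c1.C[C:7](=[O:9])[OH:4]>>C[NH:8]/[C:1](=N/c1cc(F)cc(F)c1)[O:9][C:7](C)=[O:4]` the way the forecaster did: the acid would reach for the carbodiimide with both of its oxygens at once. The step drawn here, read from left to right, is an addition of a carboxylic acid to a carbodiimide over a ring of six, giving the O-acylisourea. Partner A is `C[N:8]=[C:1]=Nc1cc(F)cc(F)c1`, which bears C1 and N8, and partner B is `C[C:7](=[O:9])[OH:4]`, which bears H4, O4, C7 and O9.

What can you read off the drawing before anyone does any arithmetic? N8-H4 and C1-O9 form, and O4-H4 breaks. Follow the labels round the loop: C1, N8, H4, O4, C7, O9, and back to C1. On the acid side, C7-O4 rises to a double bond and O9-C7 drops to a single bond. On the other side, N8-C1 drops to a single bond. In the product, C1 carries O9 and keeps its double bond to the nitrogen that bears the fluorinated ring, and N8 still bears its methyl group.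

Now follow the forecaster, who had the structures and no numbers. The forecaster pictured O9 attacking C1 while O4 passed H4 to N8. It reasoned that the proton would be relayed as the new carbon-oxygen bond grew. The forecaster argued that no charge-separated intermediate would have to be built, and that this coupling would keep the barrier down. What about the substituents? The forecaster expected the difluorophenyl group to make C1 more receptive to O9. It also expected the methyl-bearing N8 to be the more easily protonated nitrogen. The forecaster guessed one figure for the barrier above the complex of the two partners. What would the saddle point look like? The forecaster expected a central transition state balanced between the two ends. The proton should still stand nearer O4 than N8 at that point. The forecaster guessed a length for N8-H4 from this and another for the partly formed C1-O9.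

Keep those guesses in mind, and turn to the calculation. How high is the climb? What follows is electronic energy with zero-point energy at ωB97M-V/def2-TZVP on geometries from B3LYP-D3(BJ)/def2-SVP in the gas phase wherever nothing else is named, with each barrier counted from the complex of the two partners. Now compare the functionals. Keeping the structures of the saddle point and of the minima on both sides as B3LYP-D3(BJ)/def2-SVP gave them, the barrier in electronic energy with zero-point energy above the complex of the two partners in the gas phase is 12.2 kcal/mol at B3LYP-D3(BJ)/def2-SVP, 12.6 kcal/mol at B3LYP-D3(BJ)/6-31G(d), 15.2 kcal/mol at M06-2X/def2-TZVP, 12.5 kcal/mol at PBE0-D3(BJ)/def2-TZVP and 14.8 kcal/mol at ωB97M-V/def2-TZVP. The blind forecast of 11.0 kcal/mol for the barrier in electronic energy with zero-point energy above the complex of the two partners at ωB97M-V/def2-TZVP//B3LYP-D3(BJ)/def2-SVP in the gas phase lies 3.8 kcal/mol under the calculated value. And past the saddle point? There the calculation places a -10.4 kcal/mol reaction energy in electronic energy with zero-point energy between the minima at the two ends of the path at ωB97M-V/def2-TZVP//B3LYP-D3(BJ)/def2-SVP in the gas phase.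

Next, the geometry, one bond at a time. The bond that must break starts out with an O4-H4 distance of 0.99 Å at the reactant end of the path, and the saddle point shows an O4-H4 distance of 1.25 Å at the transition state. Turn to the receiving nitrogen, and the optimised structure has an N8-H4 distance of 1.23 Å. The forecast of 1.35 Å for N8-H4 is 0.12 Å longer than the calculated value. And the new contact between the acid and the central carbon? The saddle point holds a C1-O9 distance of 2.04 Å. The forecast of 1.90 Å for C1-O9 is 0.14 Å shorter than the calculated value and counts as a hit. For comparison, the product end has a C1-O9 distance of 1.40 Å at the product end of the path and an N8-H4 distance of 1.02 Å.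

What kind of motion carries the atoms across? The path runs in one stage, and its saddle point carries a single imaginary frequency of 992i cm-1. Which bonds take part in that motion? Of the stretching of the three forming and breaking bonds in the imaginary mode, O4-H4 makes up 53%, and of the stretching of the three forming and breaking bonds in the imaginary mode, N8-H4 makes up 46%. For the heavy-atom contact, of the stretching of the three forming and breaking bonds in the imaginary mode, C1-O9 makes up 1%.

What does reaching the saddle point cost each partner? The electronic distortion energy of partner A at B3LYP-D3(BJ)/def2-SVP in the gas phase, 18.3 kcal/mol, is smaller than that of partner B, 29.0 kcal/mol. Against that cost stands an electronic interaction energy of -45.0 kcal/mol between the two distorted partners at the transition state at B3LYP-D3(BJ)/def2-SVP in the gas phase.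

Which way does charge travel between the two? The charges are IAO charges and the bond orders are of Wiberg's kind, in the IAO basis, at B3LYP-D3(BJ)/def2-SVP. Partner A has given up 0.12 e of charge at the transition state, and partner B has taken up 0.12 e of charge at the transition state. Beside that, look at the frontier orbitals of the separate partners: the gap from the HOMO of partner A to the LUMO of partner B at B3LYP-D3(BJ)/def2-SVP, 6.6 eV, and the gap from the HOMO of partner B to the LUMO of partner A at B3LYP-D3(BJ)/def2-SVP, 6.5 eV, are about the same.

Finally, how far has each bond come by the saddle point? The three bonds you named from the drawing show N8-H4 with a bond order of 0.48 at the transition state, O4-H4 with a bond order of 0.39 and C1-O9 with a bond order of 0.26. The neighbouring bonds in the loop show C7-O4 with a bond order of 1.41, N8-C1 with a bond order of 1.54 and O9-C7 with a bond order of 1.46. Put on a common scale, N8-H4 has made 51% of its change in bond order, and O4-H4 has made 51% of its change in bond order. C1-O9 has made 28% of its change in bond order, and the three forming and breaking bonds have made 44% of their change in bond order on average. The blind forecast that the transition state would be central holds: the saddle point is central.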